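`O=[C:4]1[CH:7]=[C:3](Cl)[C@@H:5]1Oc1ccccc1`

The two reactants differ in one group, the substituent on C5: a phenoxy group in `O=[C:4]1[CH:7]=[C:3](Cl)[C@@H:5]1Oc1ccccc1` and an acetoxymethyl group in `CC(=O)OC[C@H:5]1[C:4](=O)[CH:7]=[C:3]1Cl`. The atom joined directly to C5 is oxygen in the phenoxy member and a methylene carbon in the acetoxymethyl member, where the ester oxygen stands one carbon away from C5. The rest of the skeleton is shared: a four-membered ring of C3, C5, C4 and C7, with the carbonyl group on C4 and chlorine on C3. In both reactions this ring opens. C4-C5 breaks, C4-C7 rises to a double bond, C3-C5 rises to a double bond and C7-C3 drops to a single bond, leaving a ketene at the end of the open chain. The varied group therefore sits on an atom that loses a bond, at one end of the only bond that breaks.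

What does exchanging this group do to the barrier? How far has the breaking bond come at each transition state, and where on the path does each saddle point lie? Where does each step end?

For the energies that answer these questions, the level is ωB97M-V/def2-TZVP//B3LYP-D3(BJ)/def2-SVP in the gas phase and the energies are given in electronic energy, unless something else is named; a barrier is counted from the reactant at its lowest located minimum. In the calculation, from the phenoxy member to the acetoxymethyl member the barrier in electronic energy above the reactant at its lowest located minimum at ωB97M-V/def2-TZVP//B3LYP-D3(BJ)/def2-SVP in the gas phase goes up by 1.2 kcal/mol, from 24.3 kcal/mol to 25.5 kcal/mol.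

Now the two transition states, beginning at the bond attached to the varied carbon, C4-C5. In what follows, the bond orders are of Wiberg's kind, in the IAO basis, at B3LYP-D3(BJ)/def2-SVP. For this breaking bond, the two members are about the same in the C4-C5 distance and the share of its change in bond order that C4-C5 has made, all at the transition state. Along the reaction path, the transition state is central in both members.

The open-chain products come next, each with its new double bond between C3 and C5. Computed from the separate molecules, the reaction energy in electronic energy between the separate, relaxed molecules of the two sides at ωB97M-V/def2-TZVP//B3LYP-D3(BJ)/def2-SVP in the gas phase for the phenoxy member, -0.8 kcal/mol, and that for the acetoxymethyl member, -0.4 kcal/mol, are about the same.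

A second look at the two barriers closes the comparison: the barrier in electronic energy above the reactant at its lowest located minimum at B3LYP-D3(BJ)/def2-SVP in the gas phase for the phenoxy member, 19.9 kcal/mol, is lower than that for the acetoxymethyl member, 22.4 kcal/mol.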